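The forecaster looked at the two structures and thought of one cost above all. They are `[cH:2]1[c:7]2c(oc(c2C(OC)=O)N)cc(C)[c:9]1[O:1][C:6](C)(C)[CH:3]=[CH2:8]>>[CH2:8]([C@H:2]1[c:7]2c(oc(N)c2C(=O)OC)C=C([C:9]1=[O:1])C)[CH:3]=[C:6](C)C`. What happens here is a Claisen shift of an allyl aryl ether.

In the reactant, O1 joins the ring carbon C9 to C6, a carbon bearing two methyl groups and the vinyl group C3-C8. C2 is the ring carbon next to C9, and it carries a hydrogen. Across the drawn step, C6-O1 breaks and C8-C2 forms. O1-C9 rises to a double bond, C3-C6 turns into a double bond, and C8-C3 falls to a single bond. In the product, C2 bears a hydrogen and the new chain, and the furan ring with its amino and ester groups is drawn on both sides.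

The forecaster reasoned that the benzene ring would lose its benzene character, and that this should cost energy. Three features should ease that cost. The two methyl groups on C6 should stabilize developing cationic or radical character and weaken the carbon-oxygen bond. The forecaster argued that attack at C2 next to the ring fusion would cost less than in a simple benzene because the furan ring would stay intact. The amino group might also push some electron density toward C2. The forecaster concluded that these three features would bring the barrier down.

For the transition state, the forecaster reasoned that the tertiary centre would let the oxygen leave readily, so the carbon-oxygen bond should be well stretched. The forecaster pictured the forming C8-C2 bond as the longer of the two.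

Now the calculation. Geometries and energies rest on a neural network potential named OrbMol v2. One note on the energies: numbers mean gas-phase electronic energy, counted from the path's first minimum. On energy, the calculation gives a 3.6 kcal/mol reaction energy between the minima at either end. For the step itself it finds a 32.4 kcal/mol barrier, and the blind forecast of 29.0 kcal/mol for the barrier proved 3.4 kcal/mol too low. The path began from a single initial conformer.

How far have the remaining bonds changed at the saddle point? GFN2-xTB supplied the bond orders, of Wiberg's kind. On the ring side the saddle point shows C9-C2 with a bond order of 1.21 in the transition structure and C2-C7 with a bond order of 1.22. Around the oxygen it has O1-C9 with a bond order of 1.43. The chain carries C3-C6 with a bond order of 1.40 and C8-C3 with a bond order of 1.49.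

Now the bond that breaks. The reactant has C6-O1 at 1.45 Å at the reactant end. The saddle point has C6-O1 with a bond order of 0.28 in the transition structure. Its geometry shows a C6-O1 length of 2.10 Å at the transition state, and the guess of 2.25 Å for C6-O1 ended up 0.15 Å too long.

The new bond comes next. The product has C8-C2 of length 1.56 Å at the end of the path. The saddle point has C8-C2 with a bond order of 0.34 at the saddle. Its geometry shows C8-C2 of length 2.17 Å in the transition structure, and the forecast of 2.45 Å for C8-C2 came out 0.28 Å too long. The potential imitates ωB97M-V in def2-TZVPD. To agree with DFT on like steps, the energy of the saddle point was lowered by three tenths of a kcal/mol.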